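`COC(=O)[C:5]1=[CH:7][C@H:2]2C[C@@H](OC)[C@@H:8]1[O:1][C:4]2=O`

Notes on the bonds C2-C4, C8-O1, C2-C7, C5-C8, O1-C4 and C7-C5, by label, in `COC(=O)[C:5]1=[CH:7][C@H:2]2C[C@@H](OC)[C@@H:8]1[O:1][C:4]2=O>>COC(=O)[C:5]1=[CH:8][C@H](OC)C[CH:2]=[CH:7]1.O=[C:4]=[O:1]`. The step drawn here, read from left to right, is a retro-Diels-Alder loss of carbon dioxide from the bicyclic adduct of a 2-pyrone and an alkene.

Left side: one bicyclic molecule. C2 and C8 are its bridgeheads, each with one hydrogen, and three bridges join them. One bridge is the carbon-carbon double bond between C7 and C5, with C7 attached to C2 and C5 attached to C8. Another bridge has two saturated carbons: a methylene carbon on C2 and a carbon with a methoxy group on C8. The third is the lactone bridge, with O1 on C8 and C4 on C2. C4 also has a carbonyl oxygen. C5 has the methyl ester group, and C7 has one hydrogen.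

Right side: two separate molecules. One is carbon dioxide, made up of C4, O1 and the former carbonyl oxygen. The other is a cyclohexadiene with a six-membered carbocycle.

Two bonds break: C2-C4 and C8-O1. C2-C7 rises to a double bond, and C5-C8 rises to a double bond. C7-C5 drops to a single bond and now links the two double bonds of the ring. O1-C4 rises to a double bond. The drawing has no bond on the right between atoms that were unbonded on the left.

The ester group on C5 now stands on a diene carbon. C8 is bonded to the methoxy-bearing carbon, and C2 to the methylene carbon. C2 and C8 are drawn as stereocentres on the left and as alkene carbons on the right.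

The geometries come from B3LYP-D3(BJ)/def2-SVP and stay the same at both levels; each reaction energy is taken between the separate, relaxed molecules of the two sides; all energies are electronic energies in the gas phase. For this step the calculation gives a reaction energy of -6.3 kcal/mol at B3LYP/def2-SVP and of 0.3 kcal/mol at B3LYP-D3(BJ)/def2-SVP; the shift is +6.6 kcal/mol; the reaction energy's sign turns between the two levels. Over 384 counted steps of this class, the median shift is +6.2 kcal/mol and eight of ten fall between +5.5 kcal/mol and +7.2 kcal/mol; this step is among those counted and lies inside that span. On a further step of the class, the estimate of the reaction energy at B3LYP-D3(BJ)/def2-SVP is the value at B3LYP/def2-SVP plus 6.2 kcal/mol; 1.0 kcal/mol is the margin, that span's farthest reach from its median; what the margin covers is the shift's spread among the counted steps, not the error of either level. This step by the rule: -6.3 kcal/mol plus 6.2 kcal/mol comes to -0.1 kcal/mol; the value computed at B3LYP-D3(BJ)/def2-SVP is 0.3 kcal/mol; the difference, 0.4 kcal/mol, is inside the margin.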